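Notes to self on the bromofuran cycloaddition, `Br[c:2]1o[cH:1][cH:8][cH:3]1.C/[CH:9]=[CH:7]\C#N>>C[C@@H:9]1[C@:2]2(Br)O[C@@H:1]([CH:8]=[CH:3]2)[C@@H:7]1C#N`.

Start with what the drawing shows. The ring partner is `Br[c:2]1o[cH:1][cH:8][cH:3]1`, a five-membered ring with one oxygen. C2 carries the bromine and sits next to the ring oxygen; C1, on the other side of that oxygen, carries only a hydrogen. C3 and C8 are the two inner carbons. The other partner is `C/[CH:9]=[CH:7]\C#N`: C9 bears the methyl group, C7 bears the cyano group, and the two groups are drawn cis across the double bond.

In the product `C[C@@H:9]1[C@:2]2(Br)O[C@@H:1]([CH:8]=[CH:3]2)[C@@H:7]1C#N` the methyl-bearing C9 is joined to the brominated C2, and the cyano-bearing C7 is joined to C1. C2-C9 forms and C1-C7 forms. C3-C8 rises to a double bond. C2-C3 drops to a single bond, C8-C1 drops to a single bond, and C9-C7 drops to a single bond. The oxygen ends up as a bridge between C1 and C2. At the saddle point the reacting atoms form a ring of six atoms, and the approach is exo.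

All stationary points, the saddle point and the minima on both sides, were optimised at B3LYP-D3(BJ)/def2-SVP in the gas phase; every other level is a single point on those geometries.

Questions to keep in mind. How high is the barrier at the level of the optimisation? What does the dispersion term do to it? What does going to the other level do?

Convention before any energy: unless something else is named, an energy here is an electronic energy at B3LYP-D3(BJ)/def2-SVP in the gas phase, and a barrier is counted from the separated molecules.

Shifts come before the barriers. On the dispersion term, the calculation finds that at B3LYP-D3(BJ)/def2-SVP, in electronic energy, the D3(BJ) dispersion term lowers the barrier, counted from the separated molecules, by 9.9 kcal/mol. For the change of level, going from B3LYP-D3(BJ)/def2-SVP to ωB97X-D/def2-TZVP//B3LYP-D3(BJ)/def2-SVP, in electronic energy in the gas phase, raises the barrier, counted from the separated molecules, by 6.2 kcal/mol.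

Now the barriers themselves, level by level: on the geometries optimised at B3LYP-D3(BJ)/def2-SVP, the saddle point's and those of the minima on both sides, the barrier in electronic energy above the separated molecules in the gas phase comes to 19.4 kcal/mol at B3LYP-D3(BJ)/def2-SVP, 29.3 kcal/mol at B3LYP/def2-SVP and 25.5 kcal/mol at ωB97X-D/def2-TZVP.

Reaction energies, kept apart from the barriers. With the geometry's own level the computed value is a reaction energy of -7.8 kcal/mol in electronic energy between the separate, relaxed molecules of the two sides at B3LYP-D3(BJ)/def2-SVP in the gas phase. Leaving out the dispersion term gives a reaction energy of 1.8 kcal/mol in electronic energy between the separate, relaxed molecules of the two sides at B3LYP/def2-SVP//B3LYP-D3(BJ)/def2-SVP in the gas phase. The remaining single points give a reaction energy of -9.4 kcal/mol in electronic energy between the separate, relaxed molecules of the two sides at ωB97X-D/def2-TZVP//B3LYP-D3(BJ)/def2-SVP in the gas phase.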